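Bonds to make in `c1ccc([N-:5][N+:6]#[CH:2])cc1.CC(=O)[C:7](C)=[CH2:8]>>CC(=O)[C@@:7]1(C)[CH:2]=[N:6][N:5](c2ccccc2)[CH2:8]1`: C2-C7 and N5-C8. As drawn, from left to right, this step is a 1,3-dipolar cycloaddition of a nitrile imine to an alkene. Nothing on the drawing breaks outright. C7-C8 drops to a single bond, and C2-N6, drawn triple on the left, is drawn double on the right.

Who carries what, for my own reference: in `[CH:2]#[N+:6][N-:5]c1ccccc1`, C2 is the terminal carbon with one hydrogen, N6 sits between C2 and N5 with the formal plus charge, and N5 carries the formal minus charge and the phenyl ring. In `[CH2:8]=[C:7](C)C(C)=O`, C7 is the substituted alkene carbon, holding a methyl group and an acetyl group, and C8 is the methylene end. The acetyl group is a spectator as drawn: its carbonyl takes part in none of the drawn changes. The chain C2, N6, N5 therefore joins the alkene at both of its ends: C2 goes onto C7, and N5 goes onto C8. N6 gains no new neighbour; C2 and N5 are its partners on both sides.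

Counting round the new ring of `CC(=O)[C@@:7]1(C)[CH:2]=[N:6][N:5](c2ccccc2)[CH2:8]1` gives five members: C7, C2, N6, N5, C8. In it, C2 is doubly bound to N6, N5 keeps the phenyl ring, C8 is a methylene group, and C7 holds the methyl group, the acetyl group, C2 and C8, four carbon neighbours in all.

Two conventions for these notes. Unless the sentence names something else, read every energy as electronic energy at B3LYP-D3(BJ)/def2-SVP in the gas phase and every barrier as measured from the complex of the two partners. By bond order is meant the Wiberg bond order in the IAO basis.

Where do C2-C7 and N5-C8 stand on the climb? Once 24% of the stretch of the path in which the bonds change lies behind, the electronic energy at B3LYP-D3(BJ)/def2-SVP in the gas phase has come to 7.0 kcal/mol above the complex of the two partners; C2-C7 measures 2.43 Å (bond order 0.15), N5-C8 measures 2.42 Å (0.17).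

Where does the transition state lie? The transition state comes at 32% of the stretch of the path in which the bonds change.

How high does it stand? The calculation gives a barrier that comes to 7.4 kcal/mol in electronic energy above the complex of the two partners at B3LYP-D3(BJ)/def2-SVP in the gas phase. Beside it comes a barrier that comes to 9.7 kcal/mol in electronic energy above the complex of the two partners at ωB97M-V/def2-TZVP//B3LYP-D3(BJ)/def2-SVP in the gas phase.

How far have the two forming bonds come at that saddle point? At the transition state the two forming bonds stand, on average, at 23% of their change in bond order; under 40% counts as early and over 60% as late, so it is early; the per cent of the stretch measures something else, the place on the way. The path runs in one stage.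

What do C2-C7 and N5-C8 measure beyond the saddle point? Once 50% of the stretch of the path in which the bonds change lies behind, the electronic energy at B3LYP-D3(BJ)/def2-SVP in the gas phase has come to 3.7 kcal/mol above the complex of the two partners; C2-C7 measures 2.08 Å (bond order 0.46), N5-C8 measures 2.19 Å (0.43). The point at 50% of that stretch is not the path's end: its energy stands 57.7 kcal/mol above the minimum at the product end of the path. The whole step comes out with a reaction energy of -54.0 kcal/mol in electronic energy between the minima at the two ends of the path at B3LYP-D3(BJ)/def2-SVP in the gas phase.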